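`C[N:5]1[C:9](=[O:4])[C:6](=[O:1])[CH:7]=[C:8]1c1cccc([N+](=O)[O-])c1`

The ring nitrogen N5 carries a methyl group, and its neighbour C8 carries a phenyl ring with a nitro group in the meta position: `C[N:5]1[C:9](=[O:4])[C:6](=[O:1])[CH:7]=[C:8]1c1cccc([N+](=O)[O-])c1>>C/[N:5]=[C:8](\c1cccc([N+](=O)[O-])c1)[CH:7]=[C:6]=[O:1].[C-:9]#[O+:4]`. As drawn, from left to right, this step is a loss of carbon monoxide from a pyrrole-2,3-dione to an imidoylketene. The reactant is a five-membered ring made of N5, C9, C6, C7 and C8. C9 and C6 sit side by side in that ring, and each is a carbonyl carbon: C9 holds O4 and C6 holds O1. The C9 carbonyl is joined to N5, as in an amide, and the C6 carbonyl is joined to C7, as in a ketone. C7 carries the one ring hydrogen and is double-bonded to C8.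

Two bonds of the ring break, N5-C9 and C9-C6, and both belong to C9. The ring opens, and C9 goes off with O4 as carbon monoxide, bonded to nothing else. In that small molecule C9-O4 rises to a triple bond, and the drawing puts a formal negative charge on C9 and a formal positive charge on O4. In the open-chain product, N5-C8 rises to a double bond, giving an imine with the methyl group on N5 and the nitrophenyl group on C8. C6-C7 rises to a double bond and C7-C8 drops to a single bond. C6 now bears two double bonds, to C7 and to O1, and C7 keeps its hydrogen. The nitro group and the phenyl ring carry no bond change as drawn.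

Gas phase, electronic energies, barriers from the reactant at its lowest located minimum; the geometries come from B3LYP-D3(BJ)/def2-SVP. The barrier of this step: 42.6 kcal/mol at M06-2X/def2-TZVP; 42.7 kcal/mol at ωB97M-V/def2-TZVP; the move, +0.1 kcal/mol. Among the 84 steps of its class computed alike the median move is +0.1 kcal/mol; between -0.3 kcal/mol and +0.5 kcal/mol lie eight of ten: this step lies inside that span. The class's median move, +0.1 kcal/mol, is small: what counts on a next step of this class computed alike is the allowance: the barrier at M06-2X/def2-TZVP with the median added came within 0.4 kcal/mol of the barrier at ωB97M-V/def2-TZVP in eight of ten or more of these steps. For this step too the sum came within the allowance: 42.7 kcal/mol, 0.0 kcal/mol from its barrier at ωB97M-V/def2-TZVP.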